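Notes to self on the silicon shift, five members. Start with the drawing, using the 4-pyridyl case: `c1cc(C[C:4](=[O:2])[CH2:7][SiH3:9])ccn1>>c1cc(C[C:4]([O:2][SiH3:9])=[CH2:7])ccn1`. The carbonyl carbon C4 holds O2 and the methylene carbon C7, and C7 carries the silyl group through Si9. On its other side C4 holds a second methylene carbon, and that carbon carries the group that varies. Read along the chain Si9, C7, C4, O2: the silicon moves from one end of that chain to the other.

All five share the same bond changes. Si9-O2 forms and Si9-C7 breaks, in the same step. C7-C4 rises to a double bond and C4-O2 drops to a single bond. The product has a terminal methylene on C4 and the silyl group on O2.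

What differs stands on the second methylene, and as drawn nothing changes on C7, O2 or Si9. Three groups, then. Two members hang a pyridine ring on that methylene: the 4-pyridyl member above and the 3-pyridyl member, `[O:2]=[C:4]([CH2:7][SiH3:9])Cc1cccnc1`. These two differ in where the ring nitrogen stands relative to the point of attachment. Two members put a carbonyl straight onto the methylene, which then stands between two carbonyl carbons: the ethoxycarbonyl member, `CCOC(=O)C[C:4](=[O:2])[CH2:7][SiH3:9]`, with an ester oxygen on that carbonyl, and the dimethylcarbamoyl member, `CN(C)C(=O)C[C:4](=[O:2])[CH2:7][SiH3:9]`, with an amide nitrogen bearing two methyl groups. The acetoxymethyl member, `CC(=O)OCC[C:4](=[O:2])[CH2:7][SiH3:9]`, stands alone: two methylene carbons lie between C4 and the ester oxygen, and the acetyl carbonyl sits on the far side of that oxygen.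

Open questions for later me. How high is the barrier in each member? Do the three drawn groups show up in the barriers? Does the place of the ring nitrogen make any difference? And which other quantity changes along with the barrier?

Convention for everything below: energies are given in electronic energy at ωB97M-V/def2-TZVP//B3LYP-D3(BJ)/def2-SVP in the gas phase, unless something else is named, and a barrier is counted from the reactant at its lowest located minimum.

Begin with two members from different drawn groups: the barrier in electronic energy above the reactant at its lowest located minimum at ωB97M-V/def2-TZVP//B3LYP-D3(BJ)/def2-SVP in the gas phase for the 4-pyridyl member, 29.6 kcal/mol, and that for the ethoxycarbonyl member, 29.1 kcal/mol, are about the same. Now the other pyridyl member beside the amide-bearing one: the barrier in electronic energy above the reactant at its lowest located minimum at ωB97M-V/def2-TZVP//B3LYP-D3(BJ)/def2-SVP in the gas phase for the 3-pyridyl member, 29.4 kcal/mol, and that for the dimethylcarbamoyl member, 30.3 kcal/mol, are about the same. That leaves the member that stood alone in the drawing: the lowest barrier in electronic energy above the reactant at its lowest located minimum at ωB97M-V/def2-TZVP//B3LYP-D3(BJ)/def2-SVP in the gas phase in the series is 27.7 kcal/mol, for the acetoxymethyl member. Across all five the calculation spans a range of 2.6 kcal/mol between the lowest and the highest value of the barrier in electronic energy above the reactant at its lowest located minimum at ωB97M-V/def2-TZVP//B3LYP-D3(BJ)/def2-SVP in the gas phase in the series. Beside it goes a range of 2.3 kcal/mol between the lowest and the highest value of the barrier in electronic energy above the reactant at its lowest located minimum at B3LYP-D3(BJ)/def2-SVP in the gas phase in the series.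

Next quantity: the reaction energy, taken group by group. The two pyridyl members come with a reaction energy for the 4-pyridyl member of -7.1 kcal/mol in electronic energy between the separate, relaxed molecules of the two sides at ωB97M-V/def2-TZVP//B3LYP-D3(BJ)/def2-SVP in the gas phase, alongside a reaction energy for the 3-pyridyl member of -7.0 kcal/mol in electronic energy between the separate, relaxed molecules of the two sides at ωB97M-V/def2-TZVP//B3LYP-D3(BJ)/def2-SVP in the gas phase. The two with a carbonyl straight on the methylene come with a reaction energy for the ethoxycarbonyl member of -7.7 kcal/mol in electronic energy between the separate, relaxed molecules of the two sides at ωB97M-V/def2-TZVP//B3LYP-D3(BJ)/def2-SVP in the gas phase, alongside a reaction energy for the dimethylcarbamoyl member of -6.0 kcal/mol in electronic energy between the separate, relaxed molecules of the two sides at ωB97M-V/def2-TZVP//B3LYP-D3(BJ)/def2-SVP in the gas phase. The remaining one comes with a reaction energy for the acetoxymethyl member of -7.3 kcal/mol in electronic energy between the separate, relaxed molecules of the two sides at ωB97M-V/def2-TZVP//B3LYP-D3(BJ)/def2-SVP in the gas phase.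

Now the saddle point itself, one quantity at a time. Bond orders are Wiberg bond orders in the IAO basis, at B3LYP-D3(BJ)/def2-SVP. How far have the two bonds to silicon come at the transition state? Si9-O2 has covered 54% of the way to its product bond order at the transition state of the 4-pyridyl member, and Si9-C7 has covered 54% of the way to its product bond order. Turning to the dimethylcarbamoyl member, Si9-O2 has covered 55% of the way to its product bond order at the transition state of the dimethylcarbamoyl member, and Si9-C7 has covered 54% of the way to its product bond order.

What about the distances around the moving silicon? The optimised structures have lengths of 1.94 Å for Si9-O2 and 2.25 Å for Si9-C7 at the transition state of the acetoxymethyl member, next to lengths of 1.93 Å for Si9-O2 and 2.25 Å for Si9-C7 at the transition state of the dimethylcarbamoyl member.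

Last check: where does the saddle point stand along the path? The transition state is central in all five members.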